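The question is which bonds change in `c1cncc(-c2c[cH:2][cH:7][cH:5][c:6]2[O:1][CH2:3][CH:8]=[CH2:11])c1>>C1=C(c2cccnc2)[C:6](=[O:1])[C@H:5]([CH2:11][CH:8]=[CH2:3])[CH:7]=[CH:2]1`, and how high the barrier of this step stands.

On the left, the benzene ring carries two substituents on neighbouring carbons. C6 bears the ether oxygen O1. The ring carbon on one side of C6 bears the pyridine ring, joined through a carbon one atom removed from the ring nitrogen, and it carries no hydrogen. On the other side of C6 stands C5, which carries a hydrogen; beyond it lie C7 and C2, each with a hydrogen of its own. O1 is bonded to the allyl chain at C3, a methylene carbon. C3 is joined to C8, and C8 is double-bonded to the terminal methylene carbon C11.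

On the right, the chain stands on C5 through C11, and its double bond lies between C8 and C3. The carbon that held the oxygen is now the free methylene end of the chain. O1 is a ketone oxygen on C6. The hydrogen on C5 stays there, so the six-membered ring ends as a dienone and not as a phenol.

Setting the two sides against each other gives the bond changes. C5-C11 forms and O1-C3 breaks: one new carbon-carbon bond, one carbon-oxygen bond lost. In the chain, C3-C8 rises to a double bond and C8-C11 drops to a single bond. In the ring, C6-O1 rises to a double bond, C5-C6 drops to a single bond, C5-C7 drops to a single bond and C7-C2 rises to a double bond. All of this happens in the same step. At the saddle point, O1, C3, C8, C11, C5 and C6 form a chair ring of six atoms, and C7 and C2 stand outside it.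

No structure was relaxed in a solvent: each number there rests on single points at the gas-phase geometries and is set against the gas phase; energies are electronic, at B3LYP-D3(BJ)/def2-SVP, the barrier counted from the minimum at the reactant end of the path; 0.5 kcal/mol or less counts as about the same. The calculation finds a barrier of 30.2 kcal/mol in the gas phase for the step. The conductor-like model lowers the barrier by 1.4 kcal/mol in acetonitrile and lowers it by 0.8 kcal/mol in toluene. SMD lowers the barrier by 1.1 kcal/mol in acetonitrile and lowers it by 0.5 kcal/mol in toluene: the second counts as about the same as in the gas phase. The conductor-like model and SMD lie within 0.5 kcal/mol of each other in the barrier, for each solvent. By charge is meant the IAO charge. The labelled atoms are the ether oxygen O1, the chain carbons C3, C8 and C11, and the ring carbons C6, C5, C7 and C2; at them C5-C11 forms, O1-C3 breaks, C6-O1, C3-C8 and C7-C2 each rise to a double bond, and C5-C6, C8-C11 and C5-C7 each drop to a single bond. At the transition state the labelled atoms bear 0.21 e more charge, signs aside, than at the reactant end of the path. Take 100 steps computed alike whose labelled atoms bear over 0.10 e more charge, signs aside, at the transition state: acetonitrile in the conductor-like model lowers the barrier in 64 of them, leaves it about the same in 21 and raises it in 15; this step is among the 64 with the lower barrier; in SMD acetonitrile lowers this step's barrier.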